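The reactant `C[O:4][CH2:2]/[C:3](C)=N\O` carries a methoxy oxygen, O4, on the methylene carbon C2, and C2 is joined to the oxime carbon C3, which also bears a methyl group and the nitrogen with its hydroxyl group. H2 is one of the hydrogens on C2. The reaction as drawn is `C[O:4][CH2:2]/[C:3](C)=N\O>>C[O+:4]=[CH-:2].C/[CH:3]=N/O`. Three bonds are rewritten between the two sides. C2-C3 breaks. C2-H2 breaks. C3-H2 forms. The reacting atoms C2, C3 and H2 make up a ring of three atoms at the transition state. The fragments are `[CH-:2]=[O+:4]C`, drawn with a positive charge on O4 and a negative charge on C2, and `C/[CH:3]=N/O`, in which C3 holds the former H2.

A forecast made from the structures alone is worth recording ahead of the calculation. The forecaster reasoned that the reverse process would need next to no barrier of its own, so that the forward barrier should lie close to the reaction energy. It reasoned that donation from the lone pair on O4 would steady the divalent carbon and should trim the cost of making it. The forecaster expected a transition state that would be late, since the step should be strongly uphill. It expected C2-H2 to loosen before C3-H2 would be completed. The forecaster pictured a path in two stages through one transition state, in which the skeleton would separate and H2 would settle afterwards.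

Two conventions are needed for what comes next: charges are IAO charges and bond orders are Wiberg bond orders in the IAO basis. For the energies, barriers are counted from the minimum at the reactant end of the path; unless something else is named they are given in electronic energy, in the gas phase, at B3LYP-D3(BJ)/def2-SVP.

The path can now be walked from the reactant end. On the way up, the thing to look at is where H2 stands relative to its two carbon atoms and what separation the two carbon atoms have reached: 27% into the stretch of the path in which the bonds change, the electronic energy at B3LYP-D3(BJ)/def2-SVP in the gas phase stands at 62.0 kcal/mol above the minimum at the reactant end of the path; C3-H2 is 2.09 Å long (bond order 0.01), C2-H2 is 1.09 Å long (0.93), C2-C3 is 2.27 Å long (0.65).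

The next question is where the top of the path lies. The calculation places it as follows: the transition state comes at 45% of the stretch of the path in which the bonds change. On the character of that point, the blind forecast that the transition state would be late does not hold: judged by how far the bond changes have come, the transition state is central. Within the three-membered ring there, C2-C3 is further along than C3-H2 at the transition state, and at the transition state, C3-H2 and C2-H2 are about equally far along.

How high is that top? The calculation gives a barrier of 82.7 kcal/mol in electronic energy above the minimum at the reactant end of the path at B3LYP-D3(BJ)/def2-SVP in the gas phase. A single-point evaluation on the same geometry gives a barrier of 89.0 kcal/mol in electronic energy above the minimum at the reactant end of the path at ωB97M-V/def2-TZVP//B3LYP-D3(BJ)/def2-SVP in the gas phase. Concerning the height, the blind forecast of 70.0 kcal/mol for the barrier in electronic energy above the minimum at the reactant end of the path at B3LYP-D3(BJ)/def2-SVP in the gas phase came out 12.7 kcal/mol too low.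

Beyond the top, attention goes to the product end, where the question is what remains between C2 and its former partners and how H2 sits on C3: 98% into the stretch of the path in which the bonds change, the electronic energy at B3LYP-D3(BJ)/def2-SVP in the gas phase stands at 70.1 kcal/mol above the minimum at the reactant end of the path; C3-H2 is 1.10 Å long (bond order 0.87), C2-H2 is 2.09 Å long (0.05), C2-C3 is 2.89 Å long (0.05). At this level, counted from the product end of the path, the barrier for the reverse process is higher than the forecaster expected.

Two matters of sequence remain, and here it is important to be exact about what is shown. For the two bonds to H2, the calculation locates their midpoints: C2-H2 is half changed at 49% of the stretch of the path in which the bonds change, and C3-H2 is half changed at 49% of that stretch. On their sequence, the blind forecast that C2-H2 would change before C3-H2 along the path stays open: the calculation does not settle it. On the form of the path as a whole, the forecast that the path would run in two stages does not hold: along the path the bonds change in one stage.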